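Bonds to make and break in `N#Cc1ccc([C@H:1]([F:7])[CH2:2][SiH3:4])cc1>>N#Cc1ccc([CH:1]=[CH2:2])cc1.[F:7][SiH3:4]`: Si4-F7, Si4-C2 and C1-F7.

The step drawn here, read from left to right, is a four-centre beta-elimination of a 2-substituted ethylsilane.

Left side, one molecule: a benzene ring with two substituents para to each other, a cyano group and a two-carbon chain. C1 is the chain carbon attached to the ring, which makes it a benzylic carbon. It carries F7 and one hydrogen, and as drawn it is a stereocentre with a defined configuration. C2 is a methylene that links C1 to Si4, and Si4 is the silicon of a silyl group with three hydrogens. F7 and Si4 are therefore attached to neighbouring carbons. Right side, two separate molecules. One is para-cyanostyrene, with C1 and C2 as its vinyl group and C2 as the methylene end. The other is fluorosilane, a small molecule made of Si4, F7 and three hydrogens. Si4-F7 is the new bond. F7 passes from C1 to Si4. Si4-C2 is lost, and so is C1-F7. C2-C1 rises to a double bond, and that double bond is attached directly to the ring. C1 is no longer a stereocentre on the product side.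

The comparison is of electronic energies in the gas phase; both levels are run on one set of geometries, from B3LYP-D3(BJ)/def2-SVP; a reaction energy is the difference between the separate, relaxed molecules of the two sides. At B3LYP/def2-SVP this step's reaction energy is -15.7 kcal/mol; at B3LYP-D3(BJ)/def2-SVP it is -10.0 kcal/mol, a shift of +5.7 kcal/mol. In this class, with 158 steps counted, the shift has its median at +5.8 kcal/mol; +4.3 kcal/mol to +7.7 kcal/mol holds eight of ten; among those counted, this step lies inside that span. On a further step of the class, add 5.8 kcal/mol to the value at B3LYP/def2-SVP, and the result estimates that step's reaction energy at B3LYP-D3(BJ)/def2-SVP, usually to within 1.9 kcal/mol, as far as that span reaches from the median; the margin tells how well the one level can stand in for the other in this class, not how accurate either is. Applied to this step, the rule turns -15.7 kcal/mol into -9.9 kcal/mol (plus 5.8 kcal/mol), where B3LYP-D3(BJ)/def2-SVP gives -10.0 kcal/mol; the two values lie 0.1 kcal/mol apart, inside the margin.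

How often such an estimate holds was counted on some computed cases of the class; for further cases it may hold less often.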